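`CC(C)(C)[C:2](/[CH:4]=[CH:5]\[CH:7]=[CH:9]\C)=[C:3]=O`

A tert-butyl group sits on C2, the carbon bonded to the ketene carbon C3, and a methyl group and a hydrogen sit on C9, the end of the carbon chain that hangs on C2: `CC(C)(C)[C:2](/[CH:4]=[CH:5]\[CH:7]=[CH:9]\C)=[C:3]=O>>CC(C)(C)[C:2]1=[CH:4][CH:5]=[CH:7][C@H:9](C)[C:3]1=O`. The step drawn here, read from left to right, is a six-electron ring closure of a dienylketene to a cyclohexa-2,4-dienone. The reactant is an open chain. C2 and C3 make up the ketene unit, with the oxygen double-bonded to C3. The chain running from C4 to C9 carries two double bonds, C4-C5 and C7-C9, joined by the single bond C5-C7. C3 and C9 are the two ends of this unsaturated stretch, and the new bond C3-C9 forms between them, closing a six-membered carbon ring. C3-C2 drops to a single bond, C2-C4 rises to a double bond, C4-C5 drops to a single bond, C5-C7 rises to a double bond, and C7-C9 drops to a single bond. In the product `C[C@H:9]1[CH:7]=[CH:5][CH:4]=[C:2](C(C)(C)C)[C:3]1=O`, C3 is a ring ketone carbon, and C9 is a stereocentre bearing its methyl group, its hydrogen and the new bond to C3. On geometries from B3LYP-D3(BJ)/def2-SVP throughout: electronic energies in the gas phase, with barriers from the reactant at its lowest located minimum. This step's barrier is 12.9 kcal/mol at B3LYP/def2-SVP and 10.2 kcal/mol at B3LYP-D3(BJ)/def2-SVP: it moves by -2.7 kcal/mol. The class's own record, 115 steps computed alike: a median move of -2.0 kcal/mol, eight of ten from -3.6 kcal/mol to -1.0 kcal/mol: this step lies inside that span. What carries over to a next step computed alike is the barrier at B3LYP/def2-SVP plus the class's median, with an allowance of 1.6 kcal/mol, as an estimate of the barrier at B3LYP-D3(BJ)/def2-SVP: it held in eight of ten or more of these steps. If nothing is added, this step's barrier at B3LYP/def2-SVP is 2.7 kcal/mol off the one at B3LYP-D3(BJ)/def2-SVP; adding the median gives 10.9 kcal/mol and leaves 0.7 kcal/mol: within the allowance. This step is itself among the 115 steps counted.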